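`COC(=O)C[C:7]#[N+:6][S-:2].O=C[CH:1]=[CH2:3]`

Read off the drawings to begin with. Both reactions use the same dipole, `COC(=O)C[C:7]#[N+:6][S-:2]`: its reacting ends are C7 and S2, and a methylene links C7 to the ester group. The alkene partner has a terminal carbon, C3, and a substituted carbon, C1. C1 carries a formyl group in `C=CC=O` and a methyl group in `C=CC`. That is the whole change, and it sits directly on an atom that gains a bond. Labelled, the formyl reaction is `COC(=O)C[C:7]#[N+:6][S-:2].O=C[CH:1]=[CH2:3]>>COC(=O)C[C:7]1=[N:6][S:2][C@H:1](C=O)[CH2:3]1`. C7-C3 forms and S2-C1 forms. The products, `COC(=O)CC1=NS[C@H](C=O)C1` and `COC(=O)CC1=NS[C@H](C)C1`, each hold a five-membered ring.

What would one guess from the structures alone? The forecaster reasoned that the dipole would donate from its high-lying occupied orbital into the empty orbital of the alkene. It expected the conjugated formyl group to bring that empty orbital down and strengthen the interaction. The methyl group should raise that orbital slightly and weaken the interaction. The forecaster concluded that the formyl member would have the clearly lower barrier, and that the gap would be of the usual size for trading a conjugated carbonyl for an alkyl group.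

Energies are given in electronic energy at ωB97M-V/def2-TZVP//B3LYP-D3(BJ)/def2-SVP in the gas phase, unless something else is named, and a barrier is counted from the separated molecules. On the order of the two members, the blind forecast that the formyl member would have the lower barrier holds: the barrier in electronic energy above the separated molecules at ωB97M-V/def2-TZVP//B3LYP-D3(BJ)/def2-SVP in the gas phase for the methyl member, 9.2 kcal/mol, is higher than that for the formyl member, 4.4 kcal/mol. The blind forecast of 4.0 kcal/mol for the gap by which the formyl member would lie below the other, both barriers taken in electronic energy above the separated molecules at ωB97M-V/def2-TZVP//B3LYP-D3(BJ)/def2-SVP in the gas phase, came out 0.8 kcal/mol too small, which counts as a hit. Written as a single difference, the barrier in electronic energy above the separated molecules at ωB97M-V/def2-TZVP//B3LYP-D3(BJ)/def2-SVP in the gas phase of the formyl member lies 4.8 kcal/mol below that of the methyl member. For comparison, the barrier in electronic energy above the separated molecules at B3LYP-D3(BJ)/def2-SVP in the gas phase for the methyl member, 4.7 kcal/mol, is higher than that for the formyl member, -2.6 kcal/mol.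

Now into the transition states, with one convention: charges are IAO charges and bond orders are Wiberg bond orders in the IAO basis, at B3LYP-D3(BJ)/def2-SVP. The transition state is early in both members. How far has each new bond come in each member? The changed group stands on C1. The bond to ask about then is S2-C1. The share of its change in bond order that S2-C1 has made at the transition state of the methyl member, 24%, is larger than that at the transition state of the formyl member, 18%. Next comes the other new bond, C7-C3, at the terminal end of the alkene. The two members are about the same in the share of its change in bond order that C7-C3 has made and the charge on C7, all at the transition state.

C1 and C3 are the two alkene carbons, and their charges can be set side by side. At the substituted end, the charge on C1 at the transition state of the methyl member, -0.10 e, is more positive than that at the transition state of the formyl member, -0.19 e. At the terminal end, the charge on C3 at the transition state of the methyl member, -0.32 e, is more negative than that at the transition state of the formyl member, -0.27 e. The step ends at the ring products, and the reaction energy in electronic energy between the separate, relaxed molecules of the two sides at ωB97M-V/def2-TZVP//B3LYP-D3(BJ)/def2-SVP in the gas phase for the methyl member, -55.9 kcal/mol, is lower than that for the formyl member, -54.3 kcal/mol.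

Back to the dipole's sulfur end: the charge on S2 at the transition state of the methyl member, -0.03 e, is more negative than that at the transition state of the formyl member, 0.05 e. Does the charge on S2 at the transition state go along with the barrier in this pair?

In this pair the lower barrier in electronic energy above the separated molecules at ωB97M-V/def2-TZVP//B3LYP-D3(BJ)/def2-SVP in the gas phase goes with the more positive charge on S2 at the transition state.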